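The forecaster thought at once of a dipole inserting into a carbon-hydrogen bond of ethane. Let us put the structures on the board and see what that thought rests on. We have `[CH-:3]=[N+:6]=[CH2:7]` on the left and `C[CH3:8]` beside it, and the product is `C[CH2:8][CH2:7][N:6]=[CH2:3]`. Reading the drawings: C3 carries the formal negative charge, N6 the formal positive one, and C7 is the methylene terminus. Between reactants and product, C8-H8 breaks, C3-H8 forms and C8-C7 forms. The atoms C3, N6, C7, C8 and H8 close a ring of five at the saddle point.

Now the reasoning from the structures alone. The forecaster reasoned that the bond to hydrogen in ethane is unactivated and strong, so that breaking it should cost real energy. It thought that the charge-separated dipole is high in energy, and that turning it into a neutral imine with two new bonds should release a great deal. The forecaster argued that this driving force should hold the barrier down, while the demands of organising the five-atom ring should keep it from vanishing. For the geometry, the forecaster pictured the bond of ethane to H8 as stretched, and it expected the new bond from C3 to H8 to be the longer of the two. Weighing these lengths, the forecaster judged that the transition state should be central.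

We turn to the calculation, and we begin with geometry. The saddle point shows 1.39 Å for C3-H8 and 2.44 Å for C8-C7 and 1.40 Å for C8-H8 at the transition state. For anything beyond distances we need a convention: by bond order is meant the Wiberg bond order in the IAO basis, by charge the IAO charge, at B3LYP-D3(BJ)/def2-SVP on the data set's geometries. With that in hand, the calculation gives C3-H8 with a bond order of 0.48 at the transition state and C8-H8 with a bond order of 0.47. The carbon-carbon contact comes next, and the calculation gives C8-C7 with a bond order of 0.37. On how far each of the two bonds to H8 has come: C3-H8 stands at 52% of its change in bond order, and C8-H8 stands at 51% of its change in bond order. For the third bond, C8-C7 stands at 37% of its change in bond order. Over the whole set, on average the three forming and breaking bonds stand at 47% of their change in bond order. The calculation also gives a synchronicity of 0.90 at the transition state. A look at where the charge sits on the transferring hydrogen and its two carbon neighbours: the calculation gives 0.13 e on H8 at the transition state, -0.13 e on C3 and -0.40 e on C8.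

Now we need energies, and a word on how they are counted: what follows is electronic energy at B3LYP-D3/TZVP in the gas phase wherever nothing else is named, with each barrier counted from the separate reactants, each as the data set optimised it on its own. The energies are the RGD1 data set's own, at B3LYP-D3/TZVP; the set assigned the saddle point to this reaction with a trained classifier and reports no path followed from it at a DFT level; bond orders and charges are ours, at B3LYP-D3(BJ)/def2-SVP on the data set's geometries. How high is the saddle point? The calculation gives a barrier of 41.7 kcal/mol in electronic energy at B3LYP-D3/TZVP in the gas phase (above the separate reactants, each as the data set optimised it on its own). What of the two sides of the equation? The calculation gives a reaction energy of -43.8 kcal/mol in electronic energy at B3LYP-D3/TZVP in the gas phase (between the molecules of the two sides, each as the data set optimised it on its own). For the way back, the calculation gives an 85.5 kcal/mol reverse barrier in electronic energy at B3LYP-D3/TZVP in the gas phase (above the product as the data set optimised it on its own).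

That leaves us to go through the guesses one by one. On the height of the saddle point: the blind forecast of 30.0 kcal/mol for the barrier in electronic energy at B3LYP-D3/TZVP in the gas phase (above the separate reactants, each as the data set optimised it on its own) came out 11.7 kcal/mol too low. On the new bond to hydrogen: the blind forecast of 1.45 Å for C3-H8 at the transition state came out 0.06 Å too long, which counts as a hit. On the bond of ethane that is given up: the forecast of 1.30 Å for C8-H8 came out 0.10 Å too short, which counts as a hit. On where the saddle point sits between the two sides: the blind forecast that the transition state would be central holds: the saddle point is central.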